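`F[C@@H:8]1[CH2:7][C:6](c2ccccc2)=[N:3]1`

Right, the structures. Fluorine sits on C8, next to N3, and C8 also carries one hydrogen. The phenyl group sits on C6. C7 is a methylene carbon with two hydrogens, set between C6 and C8. The drawn molecule holds a ring of four atoms. N3 is bonded to C8 by a single bond and to C6 by a double bond. C8 is the one stereocentre. Now the step itself: `F[C@@H:8]1[CH2:7][C:6](c2ccccc2)=[N:3]1>>F/[CH:8]=[N:3]\[C:6](c1ccccc1)=[CH2:7]`. The step drawn here, read from left to right, is a four-electron ring opening of a 1-azetine.

I read across the arrow, bond by bond. C7-C8 breaks. C7-C6 rises to a double bond. N3-C8 rises to a double bond. C6-N3 drops to a single bond. One bond breaks and none forms, so the ring is gone on the right and an open chain remains. The fluorine stays on C8. The phenyl group stays on C6. C7 is a methylene end on the right. C8 is no stereocentre any more. Four bonds change, and three of them change order alone.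

I write down what I still have to find: the height of the climb, the place of the transition state, the way the bonds change. I fix my terms now. What follows is electronic energy at B3LYP-D3(BJ)/def2-SVP in the gas phase wherever nothing else is named, with each barrier counted from the minimum at the reactant end of the path. By bond order is meant the Wiberg bond order in the IAO basis.

The bond to watch is C7-C8, the one that breaks. Along the path, at 49% of the stretch of the path in which the bonds change the electronic energy at B3LYP-D3(BJ)/def2-SVP in the gas phase is 41.0 kcal/mol above the minimum at the reactant end of the path, with C7-C8 at 2.12 Å (bond order 0.55).

How high is the climb from the reactant end? The calculation finds a barrier in electronic energy above the minimum at the reactant end of the path at B3LYP-D3(BJ)/def2-SVP in the gas phase that comes to 41.0 kcal/mol. Right beside it stands a barrier in electronic energy above the minimum at the reactant end of the path at ωB97M-V/def2-TZVP//B3LYP-D3(BJ)/def2-SVP in the gas phase that comes to 44.3 kcal/mol.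

Where on the path does the transition state lie? The transition state lies at 51% of the stretch of the path in which the bonds change. What kind of transition state is that, then? Judged by how far the bond changes have come, the transition state is central. Where does C7-C8 reach the midpoint of its change? C7-C8 reaches half of its change at 52% of the stretch of the path in which the bonds change. Do the four bonds change in one go or in separate stages? Along the path the bonds change in one stage.

I go on along the path and look at C7-C8 again. Then at 95% of the stretch of the path in which the bonds change the electronic energy at B3LYP-D3(BJ)/def2-SVP in the gas phase is 22.5 kcal/mol above the minimum at the reactant end of the path, with C7-C8 at 2.45 Å (bond order 0.12). The point at 95% of that stretch is not the path's end: its energy stands 28.2 kcal/mol above the minimum at the product end of the path. The step comes out with a reaction energy in electronic energy between the minima at the two ends of the path at B3LYP-D3(BJ)/def2-SVP in the gas phase that comes to -5.7 kcal/mol.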